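Question: for the rearrangement `C=[N:8][C:6](=O)C[C:9](N)=[O:1]>>C=[N:8][C:9]1(N)C[C:6](=O)[O:1]1`, how high is the barrier at the level of the geometry, and what do the other levels give for it?

At the saddle point the reacting atoms N8, C6, O1 and C9 form a ring of four atoms, and every bond that changes lies in it. In the reactant `C=[N:8][C:6](=O)C[C:9](N)=[O:1]`, N8 carries a methylene group by a double bond and is joined to the carbonyl carbon C6. A methylene bridge links C6 to C9, the carbon of the amide group, whose oxygen is O1. Reading across to the product `C=[N:8][C:9]1(N)C[C:6](=O)[O:1]1`, N8 leaves C6 and arrives at C9, while O1 takes its place on C6. In bonds: C9-N8 forms, C6-O1 forms, C6-N8 breaks, and C9-O1 drops to a single bond. The product as drawn holds a ring of O1, C9, the bridging methylene carbon and C6, with C6 keeping its carbonyl oxygen and C9 bearing both the amino group and N8.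

Two bonds form and one breaks within a single step, so the open questions concern energy. How high does the saddle point stand above the reactant minimum? How does that number differ when other levels are applied as single points to the same optimised saddle point and minima? What does the product minimum cost against the reactant?

A convention comes before any number: what follows is electronic energy at B3LYP-D3(BJ)/def2-SVP in the gas phase wherever nothing else is named, with each barrier counted from the minimum at the reactant end of the path. On the reaction energy, the geometry's own level yields a reaction energy in electronic energy between the minima at the two ends of the path at B3LYP-D3(BJ)/def2-SVP in the gas phase that comes to 20.6 kcal/mol. With the dispersion term left off, the calculation finds a reaction energy in electronic energy between the minima at the two ends of the path at B3LYP/def2-SVP//B3LYP-D3(BJ)/def2-SVP in the gas phase that comes to 20.6 kcal/mol. The third level returns a reaction energy in electronic energy between the minima at the two ends of the path at M06-2X/def2-TZVP//B3LYP-D3(BJ)/def2-SVP in the gas phase that comes to 17.2 kcal/mol. As for the height of the saddle point, the barrier in electronic energy above the minimum at the reactant end of the path in the gas phase, always with the saddle point and the minima on both sides as optimised at B3LYP-D3(BJ)/def2-SVP, comes to 75.4 kcal/mol at B3LYP-D3(BJ)/def2-SVP, 75.7 kcal/mol at B3LYP/def2-SVP and 75.1 kcal/mol at M06-2X/def2-TZVP. Taking the levels in turn, going from B3LYP-D3(BJ)/def2-SVP to B3LYP/def2-SVP//B3LYP-D3(BJ)/def2-SVP, in electronic energy in the gas phase, moves the barrier, counted from the minimum at the reactant end of the path, by 0.3 kcal/mol, which counts as about the same. For the remaining level, going from B3LYP-D3(BJ)/def2-SVP to M06-2X/def2-TZVP//B3LYP-D3(BJ)/def2-SVP, in electronic energy in the gas phase, moves the barrier, counted from the minimum at the reactant end of the path, by 0.3 kcal/mol, which counts as about the same.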